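A: Start with the drawing: `C1CCC([C:8](=[O:5])[CH2:4][SiH3:6])C1>>C1CCC([C:8]([O:5][SiH3:6])=[CH2:4])C1`. C4 is a methylene carbon that carries the silyl group, C8 is the carbonyl carbon, and O5 is the carbonyl oxygen. The cyclopentyl ring hangs on C8. Swap that ring for a hydrogen and you have the partner, `O=CC[SiH3]`.

B: What must change in each of them?

A: The silicon moves from carbon to oxygen. Si6-O5 forms and Si6-C4 breaks, C4-C8 rises to a double bond, and C8-O5 drops to a single bond. The products are `C=C(O[SiH3])C1CCCC1` and `C=CO[SiH3]`.

B: Where does the varied group sit relative to all that?

A: On C8, an atom that is in neither of the two bonds drawn as forming or breaking. C8 is bonded to O5 and to C4, so the group stands next to the two atoms that trade the silicon.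

B: What would one expect from the structures alone?

A: The forecaster reasoned that an alkyl group on C8 should push electron density into the carbonyl. That push was thought to make O5 a better donor toward Si6. It expected the alkyl group to stabilise the emerging double bond as well, since a transition state partway to the product should feel part of that gain. The forecaster thought that the hydrogen member would have nothing to compensate. The forecaster judged that neither effect would be large. It expected the cyclopentyl member to have the lower barrier and it guessed a figure for the gap.

B: Energies, then.

A: The setting, unless another is named: electronic energy, ωB97M-V/def2-TZVP//B3LYP-D3(BJ)/def2-SVP, the gas phase, with a barrier measured from the minimum at the reactant end of the path. The blind forecast that the cyclopentyl member would have the lower barrier holds: the barrier in electronic energy above the minimum at the reactant end of the path at ωB97M-V/def2-TZVP//B3LYP-D3(BJ)/def2-SVP in the gas phase for the cyclopentyl member, 26.8 kcal/mol, is lower than that for the hydrogen member, 28.8 kcal/mol.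

B: And the width of the gap?

A: The blind forecast of 2.0 kcal/mol for the gap by which the cyclopentyl member would lie below the other, both barriers taken in electronic energy above the minimum at the reactant end of the path at ωB97M-V/def2-TZVP//B3LYP-D3(BJ)/def2-SVP in the gas phase, came out exactly right, which counts as a hit.

B: Read from one member to the other?

A: The barrier in electronic energy above the minimum at the reactant end of the path at ωB97M-V/def2-TZVP//B3LYP-D3(BJ)/def2-SVP in the gas phase of the cyclopentyl member lies 2.0 kcal/mol below that of the hydrogen member.

B: Now the transition states. What are the distances at Si6?

A: The optimised structures have 1.92 Å for Si6-O5 and 2.25 Å for Si6-C4 at the transition state of the cyclopentyl member, beside 1.95 Å for Si6-O5 and 2.27 Å for Si6-C4 at the transition state of the hydrogen member.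

B: How far has each bond come, and how evenly?

A: The bond orders are of Wiberg's kind, in the IAO basis, at B3LYP-D3(BJ)/def2-SVP. The two members are about the same in the Si6-C4 distance, the mean share of their change in bond order that the two forming and breaking bonds have made and the synchronicity, all at the transition state.

B: Take the hydrogen member on its own.

A: Si6-C4 and Si6-O5 are about equally far along at the transition state of the hydrogen member.

B: And the place of the saddle point on the path?

A: The transition state is central in both members.

B: Where does the step end?

A: The reaction energy in electronic energy between the minima at the two ends of the path at ωB97M-V/def2-TZVP//B3LYP-D3(BJ)/def2-SVP in the gas phase for the hydrogen member, -10.5 kcal/mol, is lower than that for the cyclopentyl member, -7.5 kcal/mol.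

B: One last look at the barriers?

A: The calculation also gives a barrier of 30.8 kcal/mol in electronic energy above the minimum at the reactant end of the path at B3LYP-D3(BJ)/def2-SVP in the gas phase for the cyclopentyl member. Beside it stands a barrier of 33.2 kcal/mol in electronic energy above the minimum at the reactant end of the path at B3LYP-D3(BJ)/def2-SVP in the gas phase for the hydrogen member.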